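Read `C[C:9](C#N)=[N+:7]=[N-:4].CC/[CH:2]=[N:3]/C>>CC[C@@H:2]1[C@:9](C)(C#N)[N:7]=[N:4][N:3]1C` for its bonds: C9-C2 and N4-N3 are the two to be made. C9 carries a methyl group and a cyano group, and C2 carries an ethyl group and a hydrogen. C9-N7 drops to a single bond, and C2-N3 drops to a single bond. The product is a ring of five atoms, C2, C9, N7, N4 and N3, with the methyl group of the imine on N3. As drawn, from left to right, this step is a 1,3-dipolar cycloaddition of a diazo compound to an imine.

How high does this step stand, and which number deserves the name barrier? One saddle point carries several numbers, each correct for what it counts. A convention has to come first. What follows is electronic energy at ωB97M-V/def2-TZVP on geometries from B3LYP-D3(BJ)/def2-SVP in the gas phase, with each barrier counted from the separated molecules, wherever nothing else is named. On that footing the step has a barrier that comes to 21.9 kcal/mol above the separated molecules, in electronic energy at ωB97M-V/def2-TZVP//B3LYP-D3(BJ)/def2-SVP in the gas phase.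

What becomes of that number once the molecules vibrate? Zero-point energy is the vibrational energy that a molecule retains even in its lowest vibrational state. Once it is included, the calculation arrives at a barrier that comes to 23.2 kcal/mol above the separated molecules, in electronic energy with zero-point energy at ωB97M-V/def2-TZVP//B3LYP-D3(BJ)/def2-SVP in the gas phase. At B3LYP-D3(BJ)/def2-SVP in the gas phase, electronic energy with zero-point energy in place of electronic energy raises the barrier, counted from the separated molecules, by 1.3 kcal/mol.

What does enthalpy make of it? Next on the ladder stands a barrier that comes to 22.4 kcal/mol above the separated molecules, in enthalpy at ωB97M-V/def2-TZVP//B3LYP-D3(BJ)/def2-SVP in the gas phase. At B3LYP-D3(BJ)/def2-SVP in the gas phase, enthalpy in place of electronic energy moves the barrier, counted from the separated molecules, by 0.5 kcal/mol: the two values count as about the same.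

And free energy? The harmonic treatment gives a barrier that comes to 36.7 kcal/mol above the separated molecules, in free energy (harmonic, 1 atm) at ωB97M-V/def2-TZVP//B3LYP-D3(BJ)/def2-SVP in the gas phase. At B3LYP-D3(BJ)/def2-SVP in the gas phase, free energy (harmonic, 1 atm) in place of electronic energy raises the barrier, counted from the separated molecules, by 14.8 kcal/mol.

Which value stands when the low modes are handled differently? The step then shows a barrier that comes to 37.0 kcal/mol above the separated molecules, in free energy (low modes after Grimme, 1 atm) at ωB97M-V/def2-TZVP//B3LYP-D3(BJ)/def2-SVP in the gas phase. At B3LYP-D3(BJ)/def2-SVP in the gas phase, free energy (low modes after Grimme, 1 atm) in place of electronic energy raises the barrier, counted from the separated molecules, by 15.1 kcal/mol.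

What does the standard state do to these two? For the harmonic treatment the figure becomes a barrier that comes to 34.8 kcal/mol above the separated molecules, in free energy (harmonic, 1 M) at ωB97M-V/def2-TZVP//B3LYP-D3(BJ)/def2-SVP in the gas phase. With the low modes treated as before, the step has a barrier that comes to 35.1 kcal/mol above the separated molecules, in free energy (low modes after Grimme, 1 M) at ωB97M-V/def2-TZVP//B3LYP-D3(BJ)/def2-SVP in the gas phase.

How much hangs on the method, with the structures held fixed? Now the geometries stay and the method alone changes: the barrier in electronic energy above the separated molecules in the gas phase, always with the saddle point and the minima on both sides as optimised at B3LYP-D3(BJ)/def2-SVP, comes to 19.7 kcal/mol at B3LYP-D3(BJ)/def2-SVP, 20.0 kcal/mol at M06-2X/6-31G(d), 19.2 kcal/mol at PBE0-D3(BJ)/def2-SVP, 20.2 kcal/mol at PBE0-D3(BJ)/def2-TZVP and 21.9 kcal/mol at ωB97M-V/def2-TZVP. Each can be set against the geometry's own level. In electronic energy in the gas phase, the change from B3LYP-D3(BJ)/def2-SVP to M06-2X/6-31G(d)//B3LYP-D3(BJ)/def2-SVP moves the barrier, counted from the separated molecules, by 0.3 kcal/mol: the two values count as about the same. Likewise, in electronic energy in the gas phase, the change from B3LYP-D3(BJ)/def2-SVP to PBE0-D3(BJ)/def2-SVP//B3LYP-D3(BJ)/def2-SVP moves the barrier, counted from the separated molecules, by 0.5 kcal/mol: the two values count as about the same. On the same footing, in electronic energy in the gas phase, the change from B3LYP-D3(BJ)/def2-SVP to PBE0-D3(BJ)/def2-TZVP//B3LYP-D3(BJ)/def2-SVP moves the barrier, counted from the separated molecules, by 0.5 kcal/mol: the two values count as about the same.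

Where does the step lead? The step has a -21.4 kcal/mol reaction energy between the minima at the two ends of the path, in electronic energy at ωB97M-V/def2-TZVP//B3LYP-D3(BJ)/def2-SVP in the gas phase. The path also shows a -15.5 kcal/mol reaction energy between the minima at the two ends of the path, in electronic energy at B3LYP-D3(BJ)/def2-SVP in the gas phase.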